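Bonds to track in `COC(OC)[CH2:8][CH2:9][Se@:1](C)=[O:2]>>COC(OC)[CH:8]=[CH2:9].C[Se:1][OH:2]`: H8-O2 forms, H8-C8 breaks, C9-Se1 breaks. So one new bond and two broken ones.

Reading the reactant `COC([CH2:8][CH2:9][Se@:1](C)=[O:2])OC`: Se1 carries a methyl group, O2 and C9. C9 is joined to C8, and C8 is joined to the carbon with the two methoxy groups. H8 sits on C8, and it moves to O2. With H8 and Se1 both gone from that carbon pair, C8-C9 rises to a double bond, while Se1-O2 drops to a single bond. The products are `[CH2:9]=[CH:8]C(OC)OC` and `C[Se:1][OH:2]`, where Se1 keeps its methyl group and O2, and O2 now carries the former H8. The step drawn here, read from left to right, is a selenoxide syn elimination.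

The saddle point and the minima on both sides were optimised at B3LYP-D3(BJ)/def2-SVP, and every other level here is a single point on those geometries. Open questions: how high is the barrier at each level, and how far apart do the levels put it?

The level is B3LYP-D3(BJ)/def2-SVP in the gas phase and the energies are given in electronic energy, unless something else is named; a barrier is counted from the reactant at its lowest located minimum. On the optimised structures, the step has a barrier of 19.2 kcal/mol in electronic energy above the reactant at its lowest located minimum at B3LYP-D3(BJ)/def2-SVP in the gas phase. Changing the basis set next, the single points give a barrier of 20.9 kcal/mol in electronic energy above the reactant at its lowest located minimum at B3LYP-D3(BJ)/def2-TZVP//B3LYP-D3(BJ)/def2-SVP in the gas phase. Then comes the other functional name on that basis set, with a barrier of 25.4 kcal/mol in electronic energy above the reactant at its lowest located minimum at ωB97M-V/def2-TZVP//B3LYP-D3(BJ)/def2-SVP in the gas phase.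

Now the other end of the path, the two products against the reactant. The starting level gives a 5.7 kcal/mol reaction energy in electronic energy between the separate, relaxed molecules of the two sides at B3LYP-D3(BJ)/def2-SVP in the gas phase. Next in the same order stands a 4.0 kcal/mol reaction energy in electronic energy between the separate, relaxed molecules of the two sides at B3LYP-D3(BJ)/def2-TZVP//B3LYP-D3(BJ)/def2-SVP in the gas phase. The remaining level gives a 3.9 kcal/mol reaction energy in electronic energy between the separate, relaxed molecules of the two sides at ωB97M-V/def2-TZVP//B3LYP-D3(BJ)/def2-SVP in the gas phase.

Last, the barrier shifts against the geometry's own level, same order as before. In electronic energy in the gas phase, the change from B3LYP-D3(BJ)/def2-SVP to B3LYP-D3(BJ)/def2-TZVP//B3LYP-D3(BJ)/def2-SVP raises the barrier, counted from the reactant at its lowest located minimum, by 1.7 kcal/mol. And for the remaining level, in electronic energy in the gas phase, the change from B3LYP-D3(BJ)/def2-SVP to ωB97M-V/def2-TZVP//B3LYP-D3(BJ)/def2-SVP raises the barrier, counted from the reactant at its lowest located minimum, by 6.2 kcal/mol.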